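Which filled orbital can meet which empty one? The two molecules need names before that can be asked: partner A is `C[C:5]#[N+:2][N-:3]c1ccc(F)cc1`, which bears N2, N3 and C5, and partner B is `C/[CH:1]=[N:9]/C`, which bears C1 and N9. Their frontier orbitals come first, with the HOMO of partner A at -5.4 eV at B3LYP-D3(BJ)/def2-SVP and the LUMO of partner A at -1.0 eV at B3LYP-D3(BJ)/def2-SVP. On the other side stand the HOMO of partner B at -6.7 eV at B3LYP-D3(BJ)/def2-SVP and the LUMO of partner B at 0.1 eV at B3LYP-D3(BJ)/def2-SVP. Which pairing of filled and empty orbital is the one to watch? The gap from the HOMO of partner A to the LUMO of partner B at B3LYP-D3(BJ)/def2-SVP, 5.5 eV, and the gap from the HOMO of partner B to the LUMO of partner A at B3LYP-D3(BJ)/def2-SVP, 5.7 eV, are about the same. Which partner gives electrons stays an open question until the path itself is known.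

The step as drawn is `C[C:5]#[N+:2][N-:3]c1ccc(F)cc1.C/[CH:1]=[N:9]/C>>C[C:5]1=[N:2][N:3](c2ccc(F)cc2)[C@@H:1](C)[N:9]1C`. The step drawn here, read from left to right, is a 1,3-dipolar cycloaddition of a nitrile imine to an imine. On the left, C5 carries a methyl group and a triple bond to N2, which bears the formal positive charge. N3 bears the formal negative charge and a fluorophenyl ring. In the other molecule, C1 carries a methyl group and a double bond to N9, which carries a second methyl group. Two bonds form, C5-N9 and N3-C1, so a ring of five atoms closes. In the same step N9-C1 drops to a single bond and C5-N2 drops to a double bond.

By bond order is meant the Wiberg bond order in the IAO basis, by charge the IAO charge, at B3LYP-D3(BJ)/def2-SVP. Which of the two new bonds moves first? Along the path C5-N9 changes before N3-C1. What does the saddle point look like? The optimised structure has 2.06 Å for C5-N9 and 2.68 Å for N3-C1 at the transition state. For scale, the product has C5-N9 at 1.39 Å at the product end of the path and N3-C1 at 1.47 Å. How far has each new bond come? C5-N9 has made 27% of its change in bond order at the transition state, and N3-C1 has made 10% of its change in bond order. And the bonds that lose order? The structure shows a C5-N2 bond order of 2.06, an N9-C1 bond order of 1.76 and an N2-N3 bond order of 1.33.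

Where between the two ends does this point lie? On average the two forming bonds stand at 19% of their change in bond order, and the transition state is early. Is there an intermediate to look for? The path runs in two stages through a single transition state, with no minimum between them. Which partner gives electrons, then? Partner B has given up 0.11 e of charge at the transition state, and partner A has taken up 0.11 e of charge at the transition state.

How high is the climb, and where does it end? The level is ωB97M-V/def2-TZVP//B3LYP-D3(BJ)/def2-SVP in the gas phase, the energies are given in electronic energy and a barrier is counted from the complex of the two partners, unless something else is named. The calculation gives a barrier of 10.6 kcal/mol in electronic energy above the complex of the two partners at ωB97M-V/def2-TZVP//B3LYP-D3(BJ)/def2-SVP in the gas phase. For the end of the step it has a -55.5 kcal/mol reaction energy in electronic energy between the minima at the two ends of the path at ωB97M-V/def2-TZVP//B3LYP-D3(BJ)/def2-SVP in the gas phase.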